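`C/[N+:7]([CH2-:4])=[CH:6]/[C:5](C)=O.O=[N+]([O-])[CH:2]=[CH2:8]>>C[N:7]1[CH2:4][CH2:8][C@@H:2]([N+](=O)[O-])[C@H:6]1[C:5](C)=O`

`C/[N+:7]([CH2-:4])=[CH:6]/[C:5](C)=O.N#CC[CH:2]=[CH2:8]>>C[N:7]1[CH2:4][CH2:8][C@H:2](CC#N)[C@@H:6]1[C:5](C)=O`

One class holds both reactions shown: taken from left to right as drawn, either one is a 1,3-dipolar cycloaddition of an azomethine ylide to an alkene.

A single group separates the two reactions: the nitro member has a nitro group where the cyanomethyl member has a cyanomethyl group. The left-hand side of each reaction holds two molecules. One is the ylide, common to both, with its atoms C4, N7 and C6 in a row: C4 is a negatively charged methylene end, N7 carries a positive charge and a methyl group, and C6 is joined by a double bond to N7 and bears an acetyl group through C5. The other is an alkene with the double bond C2-C8, where C8 is the terminal methylene carbon and C2 carries the changed group. The right-hand side of each reaction is one molecule, a saturated five-membered ring with one nitrogen atom in it. It has two bonds that the left-hand side lacks, C6-C2 and C4-C8. No bond is gone outright: C2-C8 drops to a single bond, the carbon-nitrogen double bond at C6 is single, and the formal charges on C4 and N7 are gone. In the nitro member the nitrogen of the group is bonded directly to C2; in the cyanomethyl member a methylene carbon is bonded to C2 and bears the cyano group. On both sides of each reaction the group sits on C2, an atom whose bonds change.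

What is compared throughout is the electronic reaction energy in the gas phase; the same structures, those optimised at B3LYP-D3(BJ)/def2-SVP, are used at both levels; both reaction energies are defined alike: the difference between the separate, relaxed molecules of the two sides, with the left-hand side subtracted; two reaction energies within 1.0 kcal/mol of each other are too close to call; otherwise the more negative one is named as the lower.

At M06-2X/def2-TZVP, -54.5 kcal/mol is computed as the reaction energy of the nitro member, -53.2 kcal/mol as that of the cyanomethyl member; the two differ by 1.3 kcal/mol, with the nitro member the lower.

At ωB97M-V/def2-TZVP the nitro member shows a reaction energy of -58.1 kcal/mol, the cyanomethyl member one of -57.2 kcal/mol; with a difference of 0.9 kcal/mol no lower member is named.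

On paper, the cyanomethyl member's reaction forwards and the nitro member's backwards add up to an exchange, whose energy is the cyanomethyl member's reaction energy less the nitro member's.

Between M06-2X/def2-TZVP and ωB97M-V/def2-TZVP the shifts in reaction energy are -3.6 kcal/mol for the nitro member, -4.0 kcal/mol for the cyanomethyl member; the difference reads +1.3 kcal/mol at M06-2X/def2-TZVP and +0.9 kcal/mol at ωB97M-V/def2-TZVP and so changes by 0.4 kcal/mol.

The count for this class covers 381 pairs built from 354 reactions: a pair's difference changes by a median of 0.3 kcal/mol, against 4.5 kcal/mol for a reaction energy alone, both as sizes; in eight pairs out of ten the change is 0.7 kcal/mol or less; a lower member can be named at M06-2X/def2-TZVP in 293 pairs: at ωB97M-V/def2-TZVP the same member is lower in 272, the other in none, and the call is too close in 21; that count includes this pair.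

If a further pair from the class is to be judged, no correction is applied: the difference at M06-2X/def2-TZVP is taken over at ωB97M-V/def2-TZVP, and eight times out of ten that misses by 0.7 kcal/mol or less; the lower member stays the lower in 272 of 293 pairs that can be ranked; one reaction energy alone shifts by 4.5 kcal/mol in the median, at least double the 0.3 kcal/mol of a difference; the accuracy of either level is not what these counts test.

This pair: a change of 0.4 kcal/mol in the difference, within the 0.7 kcal/mol that covers eight pairs in ten; the nitro member lies lower at M06-2X/def2-TZVP, while at ωB97M-V/def2-TZVP no lower member can be named.

How often such an estimate holds was counted on some computed cases of the class; for further cases it may hold less often.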